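Which way round can the ethoxy alkyne add across the acetyl nitrone, and how high is the barrier for each orientation?

Good question. Let us begin with the drawings and keep the labels in view. The nitrone is `CC(=O)/[CH:2]=[N+:5](/C)[O-:6]`. Its carbon C2 bears an acetyl group and one hydrogen, and it is double-bonded to N5. N5 bears a methyl group and the formal positive charge, and it holds O6, which bears the formal negative charge. The alkyne is `CCO[C:9]#[CH:7]`. Its inner carbon C9 bears the ethoxy group, and its terminal carbon C7 bears only a hydrogen.

The nitrone offers two ends, C2 and O6, and the alkyne offers two ends, C9 and C7, so there are two ways of joining them. On the path named substituted carbon at carbon, C2-C9 forms and O6-C7 forms, giving `CCO[C:9]1=[CH:7][O:6][N:5](C)[C@@H:2]1C(C)=O`. On the path named substituted carbon at oxygen, C2-C7 forms and O6-C9 forms, giving `CCO[C:9]1=[CH:7][C@H:2](C(C)=O)[N:5](C)[O:6]1`. Each product holds a ring of five atoms: C2, N5, O6 and the two alkyne carbons. On either path two bonds form and C2-N5 drops to a single bond, while the triple bond of the alkyne ends up as the double bond of the ring.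

What would one expect from these structures alone? The forecaster reasoned that the acetyl group would leave the nitrone short of electrons, with its lowest empty orbital concentrated on C2. It reasoned that the ethoxy group would push density toward C7, and that the highest filled orbital of the alkyne would be weighted there. The forecaster expected that the best overlap would pair C7 with C2, which would leave C9 to bond with O6. Positive character should gather on C9 beside the ethoxy oxygen, and C7 should take on carbanion character. The forecaster argued that on the path with C2-C9 the ethoxy and acetyl groups would meet at the same new bond. The forecaster expected that the substituted carbon at oxygen path would have the lower barrier. The forecaster judged that these arguments would reinforce each other, and that a clear gap would separate the two barriers.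

Here the level is ωB97M-V/def2-TZVP//B3LYP-D3(BJ)/def2-SVP in the gas phase, energies are told in electronic energy and a barrier is measured from the separated molecules, save where something else is named. On the order of the two barriers, the blind forecast that the substituted carbon at oxygen path would have the lower barrier holds: the barrier in electronic energy above the separated molecules at ωB97M-V/def2-TZVP//B3LYP-D3(BJ)/def2-SVP in the gas phase on the substituted carbon at oxygen path, 10.6 kcal/mol, is lower than that on the substituted carbon at carbon path, 13.5 kcal/mol. The blind forecast of 4.0 kcal/mol for the gap by which the substituted carbon at oxygen path would lie below the other, both barriers taken in electronic energy above the separated molecules at ωB97M-V/def2-TZVP//B3LYP-D3(BJ)/def2-SVP in the gas phase, came out 1.1 kcal/mol too large, which counts as a hit.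

Now let us follow each path to its transition state. At the transition state of either path the reacting atoms form a ring of five atoms, and the carbonyl group on C2 is s-trans. By bond order is meant the Wiberg bond order in the IAO basis, by charge the IAO charge, at B3LYP-D3(BJ)/def2-SVP. The transition state is early in both paths. Take the substituted carbon at carbon path: C2-C9 has covered 33% of the way to its product bond order at the transition state of the substituted carbon at carbon path, and O6-C7 has covered 32% of the way to its product bond order. At the transition state of the substituted carbon at carbon path, C2-C9 and O6-C7 are about equally far along. On the substituted carbon at oxygen path, C2-C7 has covered 33% of the way to its product bond order at the transition state of the substituted carbon at oxygen path, and O6-C9 has covered 24% of the way to its product bond order.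

Beyond the transition states lie the two products, and each ring has its own energy. The reaction energy in electronic energy between the separate, relaxed molecules of the two sides at ωB97M-V/def2-TZVP//B3LYP-D3(BJ)/def2-SVP in the gas phase on the substituted carbon at oxygen path, -61.7 kcal/mol, is lower than that on the substituted carbon at carbon path, -51.9 kcal/mol.

Returning to the two barriers, the barrier in electronic energy above the separated molecules at ωB97M-V/def2-TZVP//B3LYP-D3(BJ)/def2-SVP in the gas phase of the substituted carbon at carbon path lies 2.9 kcal/mol above that of the substituted carbon at oxygen path. The substituted carbon at oxygen path is favoured over the substituted carbon at carbon path, of the paths computed.

Now we can ask where the two transition states differ. O6 forms a new bond on both paths. The next thing to look at is its charge. The charge on O6 at the transition state of the substituted carbon at oxygen path, -0.47 e, is more negative than that at the transition state of the substituted carbon at carbon path, -0.40 e.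

Does the charge on O6 at the transition state go along with the barrier here?

In this pair the lower barrier in electronic energy above the separated molecules at ωB97M-V/def2-TZVP//B3LYP-D3(BJ)/def2-SVP in the gas phase goes with the more negative charge on O6 at the transition state.

One further pair of barriers comes from the method used for the geometries. The barrier in electronic energy above the separated molecules at B3LYP-D3(BJ)/def2-SVP in the gas phase on the substituted carbon at carbon path, 9.5 kcal/mol, is higher than that on the substituted carbon at oxygen path, 5.7 kcal/mol.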